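One group separates these two reactions. The alkene `[CH2:4]=[C:9](C)C` carries two methyl groups on C9, while the alkene `C=C(C)NC(C)=O` carries one methyl group and one acetamido group there, joined through the amide nitrogen. The other partner, `CS(=O)(=O)N=[N+]=[N-]`, stays as it is. Drawn with labels, the methyl member is `CS(=O)(=O)[N:2]=[N+:3]=[N-:7].C[C:9](C)=[CH2:4]>>CS(=O)(=O)[N:2]1[N:3]=[N:7][CH2:4][C:9]1(C)C` and the acetamido member is `CS(=O)(=O)[N:2]=[N+:3]=[N-:7].CC(=O)N[C:9](C)=[CH2:4]>>CC(=O)N[C@:9]1(C)[N:2](S(C)(=O)=O)[N:3]=[N:7][CH2:4]1`.

Reading the drawings, N2-C9 forms and N7-C4 forms, and a ring of five atoms closes through N2, N3, N7, C4 and C9. C9-C4 drops to a single bond, and N2-N3 drops to a single bond. The changed group therefore sits directly on an atom that gains a bond, and C4 is its neighbour.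

A sceptic wants four things established before saying anything about this change. Does it alter the barrier at all, and in which direction? Do the two new bonds respond alike? What becomes of the charge on the carbon that bears the group? And where does each step end?

Energies need a convention: the setting, unless another is named: electronic energy, ωB97M-V/def2-TZVP//B3LYP-D3(BJ)/def2-SVP, the gas phase, with a barrier measured from the complex of the two partners. On the barrier itself, from the methyl member to the acetamido member the barrier in electronic energy above the complex of the two partners at ωB97M-V/def2-TZVP//B3LYP-D3(BJ)/def2-SVP in the gas phase goes up by 2.0 kcal/mol, from 22.8 kcal/mol to 24.8 kcal/mol.

A barrier alone leaves open what happens inside the transition state, and to look there the terms must be fixed: by bond order is meant the Wiberg bond order in the IAO basis, by charge the IAO charge, at B3LYP-D3(BJ)/def2-SVP. Where on the path do these structures stand? In the calculation, the transition state is early in both members.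

The changed group stands on C9. The bond to examine now is N2-C9, with N7-C4 as its counterpart. How do the two compare within the acetamido member? Here, at the transition state of the acetamido member, N7-C4 is further along than N2-C9. How evenly do the two bonds change in each member? The computed values settle it: the synchronicity at the transition state of the methyl member, 0.79, is larger than that at the transition state of the acetamido member, 0.65.

Do the overall progress of those bonds and the charge at the neighbouring carbon separate the members? On that count, the two members are about the same in the mean share of their change in bond order that the two forming bonds have made and the charge on C4, all at the transition state.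

The carbon bearing the group still needs checking. At this atom, the charge on C9 at the transition state of the methyl member, 0.11 e, is more negative than that at the transition state of the acetamido member, 0.18 e. What about the azide's two terminal nitrogens, the atoms that meet the alkene? On N2, the methyl member shows a charge of -0.51 e on N2 at the transition state of the methyl member, and the acetamido member shows a charge of -0.53 e on N2 at the transition state of the acetamido member. On N7, the methyl member shows a charge of -0.11 e on N7 at the transition state of the methyl member, and the acetamido member shows a charge of -0.13 e on N7 at the transition state of the acetamido member.

Where does each path finish? For the two ring products, the reaction energy in electronic energy between the minima at the two ends of the path at ωB97M-V/def2-TZVP//B3LYP-D3(BJ)/def2-SVP in the gas phase for the methyl member, -26.0 kcal/mol, is lower than that for the acetamido member, -16.2 kcal/mol.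

One doubt remains: how much hangs on the level of theory? With the geometry method alone, the methyl member has a barrier for the methyl member of 18.6 kcal/mol in electronic energy above the complex of the two partners at B3LYP-D3(BJ)/def2-SVP in the gas phase. Beside it, the acetamido member has a barrier for the acetamido member of 19.8 kcal/mol in electronic energy above the complex of the two partners at B3LYP-D3(BJ)/def2-SVP in the gas phase.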